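Two carbon-carbon bonds have to be made when the two ends of `CC/[CH:7]=[N+:4](\C)[CH2-:3]` meet the triple bond of `C1CC1[C:5]#[CH:8]`: one from C7, one from C3, each to a carbon of the alkyne. No atom leaves. C7-N4 drops to a single bond, and C5-C8, drawn triple at the start, is drawn double at the end. C3 carries the formal minus charge and N4 the formal plus, and in the product both are neutral.

The alkyne has two different ends: C5 carries the cyclopropyl ring and C8 carries a hydrogen. That leaves two ways of pairing the atoms. Joining C7 to C8 and C3 to C5 is the substituted carbon at unsubstituted carbon path, `CC/[CH:7]=[N+:4](\C)[CH2-:3].C1CC1[C:5]#[CH:8]>>CC[C@@H:7]1[N:4](C)[CH2:3][C:5](C2CC2)=[CH:8]1`, and it puts the cyclopropyl ring next to C3 in `CC[C@H:7]1[CH:8]=[C:5](C2CC2)[CH2:3][N:4]1C`. Crossing the pairs, C7 to C5 and C3 to C8, is the substituted carbon at substituted carbon path, `CC/[CH:7]=[N+:4](\C)[CH2-:3].C1CC1[C:5]#[CH:8]>>CC[C@@H:7]1[N:4](C)[CH2:3][CH:8]=[C:5]1C1CC1`, and it puts the cyclopropyl ring next to C7 in `CC[C@H:7]1[C:5](C2CC2)=[CH:8][CH2:3][N:4]1C`. Both products are five-membered rings made of N4, C3, C5, C7 and C8, with the ethyl group on C7 and a methyl group on N4. They are isomers, with the same atoms and the cyclopropyl ring in a different place.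

Anyone planning this reaction has a few plain questions. Does one pairing have a smaller barrier than the other? Do the two new bonds grow evenly, or does one run out in front? What charge do the two alkyne carbons carry on each path?

For tracking the bonds, the bond orders are of Wiberg's kind, in the IAO basis and the charges are IAO charges, at B3LYP-D3(BJ)/def2-SVP. In both pairings the reacting atoms form a ring of five atoms at the transition state. Follow C7 towards C8 and C3 towards C5. C7-C8 stands at 16% of its change in bond order at the transition state of the substituted carbon at unsubstituted carbon path, and C3-C5 stands at 16% of its change in bond order. Now swap the partners, with C7 going towards C5 and C3 towards C8. C7-C5 stands at 14% of its change in bond order at the transition state of the substituted carbon at substituted carbon path, and C3-C8 stands at 16% of its change in bond order.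

Now the energies. The level is ωB97M-V/def2-TZVP//B3LYP-D3(BJ)/def2-SVP in the gas phase, the energies are given in electronic energy and a barrier is counted from the separated molecules, unless something else is named. Set side by side, the barrier in electronic energy above the separated molecules at ωB97M-V/def2-TZVP//B3LYP-D3(BJ)/def2-SVP in the gas phase on the substituted carbon at substituted carbon path, -1.4 kcal/mol, and that on the substituted carbon at unsubstituted carbon path, -1.1 kcal/mol, are about the same. As for the gap itself, the barrier in electronic energy above the separated molecules at ωB97M-V/def2-TZVP//B3LYP-D3(BJ)/def2-SVP in the gas phase of the substituted carbon at unsubstituted carbon path and that of the substituted carbon at substituted carbon path lie 0.3 kcal/mol apart, which counts as about the same. As a verdict, the substituted carbon at substituted carbon path and the substituted carbon at unsubstituted carbon path lie too close to name a winner.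

Next, the shape of each transition state. Does one new bond run out in front on the way to the first product? At the transition state of the substituted carbon at unsubstituted carbon path, C7-C8 and C3-C5 are about equally far along. And on the way to the second? C3-C8 and C7-C5 are about equally far along at the transition state of the substituted carbon at substituted carbon path. How far along the whole path does the saddle point sit? The transition state is early in both paths.

The two alkyne carbons are the atoms that swap partners, so their charges come next. The path that joins C8 to C7 shows a charge of -0.28 e on C8 at the transition state of the substituted carbon at unsubstituted carbon path and a charge of -0.06 e on C5. The path that joins C5 to C7 shows a charge of -0.07 e on C5 at the transition state of the substituted carbon at substituted carbon path and a charge of -0.26 e on C8. For the carbons of the other molecule, the two paths are about the same in the charge on C7 and the charge on C3, all at the transition state.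

What about the two products themselves? The reaction energy in electronic energy between the separate, relaxed molecules of the two sides at ωB97M-V/def2-TZVP//B3LYP-D3(BJ)/def2-SVP in the gas phase on the substituted carbon at substituted carbon path, -92.2 kcal/mol, and that on the substituted carbon at unsubstituted carbon path, -92.1 kcal/mol, are about the same. With the energies taken from the geometry calculation itself, the barrier in electronic energy above the separated molecules at B3LYP-D3(BJ)/def2-SVP in the gas phase on the substituted carbon at substituted carbon path, -3.3 kcal/mol, and that on the substituted carbon at unsubstituted carbon path, -3.0 kcal/mol, are about the same.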